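Oxazol-2-yl member: `CC(=O)[CH:1]=[N+:9]=[N-:7].c1coc([C:2]#[N:8])n1>>CC(=O)[C@@H:1]1[N:9]=[N:7][N:8]=[C:2]1c1ncco1`

Trifluoromethyl member: `CC(=O)[CH:1]=[N+:9]=[N-:7].FC(F)(F)[C:2]#[N:8]>>CC(=O)[C@H:1]1[N:9]=[N:7][N:8]=[C:2]1C(F)(F)F`

The two reactions drawn here belong to one class: read from left to right, each is a 1,3-dipolar cycloaddition of a diazo compound to a cyano group.

One change separates the two structures: the group on C2 is an oxazol-2-yl ring in the oxazol-2-yl member and a trifluoromethyl group in the trifluoromethyl member. The diazo partner is the same molecule in both: C1 carries one hydrogen and an acetyl group and is double-bonded to N9, and N7 is the terminal nitrogen. The other partner carries the cyano group, with C2 triple-bonded to N8. The oxazole ring has five atoms, one of them oxygen and one nitrogen, and it is attached through the carbon between those two. In both members, two bonds form, C1-C2 and N7-N8, and no bond breaks. C1-N9 drops to a single bond, and C2-N8 drops to a double bond. Note for later: the changed group stands directly on C2, an atom that gains a bond. Each product is a five-membered ring running C1, N9, N7, N8, C2 and back to C1, with three nitrogens in a row. C1 keeps its hydrogen and acetyl group, and C2 keeps the group that differs.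

Every barrier below is an electronic energy in the gas phase; a gap is called only where it is larger than 1.0 kcal/mol; the geometries come from B3LYP-D3(BJ)/def2-SVP for both levels; both members' barriers are counted from the separated molecules.

At M06-2X/def2-TZVP one finds a barrier of 23.0 kcal/mol for the oxazol-2-yl member and of 19.2 kcal/mol for the trifluoromethyl member; the gap is 3.8 kcal/mol, and the lower barrier is the trifluoromethyl member's.

At ωB97M-V/def2-TZVP the barrier is 20.5 kcal/mol for the oxazol-2-yl member and 17.2 kcal/mol for the trifluoromethyl member; the trifluoromethyl member's is the lower by 3.3 kcal/mol.

Set against M06-2X/def2-TZVP, ωB97M-V/def2-TZVP moves the oxazol-2-yl member's barrier by -2.5 kcal/mol and the trifluoromethyl member's by -2.0 kcal/mol; taken as the trifluoromethyl member's barrier less the oxazol-2-yl member's, the gap is -3.8 kcal/mol at M06-2X/def2-TZVP and -3.3 kcal/mol at ωB97M-V/def2-TZVP, a move of 0.5 kcal/mol.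

Over 47 counted pairs, made of 39 reactions of this class, the same change of level moves a barrier by 1.3 kcal/mol in the median and a pair's gap by 0.4 kcal/mol, sizes without sign; eight of ten gaps move by 1.2 kcal/mol or less; of the 37 pairs whose gap is called at M06-2X/def2-TZVP, the order is kept at ωB97M-V/def2-TZVP by 35, turned round by none and too close to call for 2; the count holds this pair too.

Should a further pair of this class come up, take the gap at M06-2X/def2-TZVP as the estimate of the gap at ωB97M-V/def2-TZVP, usually to within 1.2 kcal/mol; a single barrier is another matter: its median move, 1.3 kcal/mol, is at least twice the gap's, 0.4 kcal/mol; these numbers are on the change of level alone, not on how true either level is.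

This pair's gap moves by 0.5 kcal/mol, within the 1.2 kcal/mol that eight of ten keep; the pair's order holds: the trifluoromethyl member has the lower barrier at M06-2X/def2-TZVP and at ωB97M-V/def2-TZVP.

How often such an estimate holds was counted on some computed cases of the class; for further cases it may hold less often.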